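How high is the barrier for this azide and this isocyanate, and which number should I quote?

Start with what the drawing demands in `Fc1ccc([N:7]=[N+:9]=[N-:6])cc1.O=[N+]([O-])c1ccc([N:2]=[C:3]=O)cc1>>O=[N+]([O-])c1ccc(-[n:2]2[n:6][n:9][n:7](-c3ccc(F)cc3)[c:3]2=O)cc1`: the new bonds are N7-C3 and N6-N2. Alongside them, N7-N9 drops to a single bond, and C3-N2 drops to a single bond. Nothing leaves either molecule, and the product holds a ring of five atoms: C3, N7, N9, N6 and N2.

As drawn, from left to right, this step is a 1,3-dipolar cycloaddition of an organic azide to an isocyanate.

Three questions are now open. How high is the saddle point of this step? Does its height depend on the kind of energy we use? And from which starting point do we count it?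

We need a convention before any number, and here it is: energies are given in electronic energy at ωB97M-V/def2-TZVP//B3LYP-D3(BJ)/def2-SVP in the gas phase and a barrier is counted from the separated molecules, unless something else is named. The calculation gives this step a barrier of 23.6 kcal/mol at ωB97M-V/def2-TZVP//B3LYP-D3(BJ)/def2-SVP in the gas phase, in electronic energy, above the separated molecules.

Now take the kinds of energy one at a time. With zero-point energy included, the step has a barrier of 24.1 kcal/mol at ωB97M-V/def2-TZVP//B3LYP-D3(BJ)/def2-SVP in the gas phase, in electronic energy with zero-point energy, above the separated molecules. Enthalpy comes next, with a barrier of 23.9 kcal/mol at ωB97M-V/def2-TZVP//B3LYP-D3(BJ)/def2-SVP in the gas phase, in enthalpy, above the separated molecules. Then we reach free energy, where the harmonic treatment yields a barrier of 36.6 kcal/mol at ωB97M-V/def2-TZVP//B3LYP-D3(BJ)/def2-SVP in the gas phase, in free energy (harmonic, 1 atm), above the separated molecules. The same comparison can be made at the geometry level: at B3LYP-D3(BJ)/def2-SVP in the gas phase, free energy (harmonic, 1 atm) in place of electronic energy raises the barrier, counted from the separated molecules, by 13.0 kcal/mol.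

The treatment of low modes after Grimme gives each vibration an entropy between that of a harmonic oscillator and that of a free rotor, closer to the rotor the softer the vibration, while zero-point energy and enthalpy stay harmonic. With that treatment, the step has a barrier of 38.3 kcal/mol at ωB97M-V/def2-TZVP//B3LYP-D3(BJ)/def2-SVP in the gas phase, in free energy (low modes after Grimme, 1 atm), above the separated molecules.

The standard state is the remaining choice. In the harmonic treatment, the new standard state gives a barrier of 34.7 kcal/mol at ωB97M-V/def2-TZVP//B3LYP-D3(BJ)/def2-SVP in the gas phase, in free energy (harmonic, 1 M), above the separated molecules. With low modes after Grimme, the value is a barrier of 36.4 kcal/mol at ωB97M-V/def2-TZVP//B3LYP-D3(BJ)/def2-SVP in the gas phase, in free energy (low modes after Grimme, 1 M), above the separated molecules.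

So far, every count has begun at the separated molecules. The two partners also form a complex, and that minimum is a starting point of its own. Taken as the zero, it gives a barrier of 27.4 kcal/mol at ωB97M-V/def2-TZVP//B3LYP-D3(BJ)/def2-SVP in the gas phase, in electronic energy, above the complex of the two partners. How far apart do the two zeros lie at the geometry level? Counted from the complex of the two partners the barrier in electronic energy at B3LYP-D3(BJ)/def2-SVP in the gas phase is 5.9 kcal/mol higher than counted from the separated molecules. The depth of the complex is no sharp number here: in a double-zeta basis close partners borrow each other's basis functions, and that lowers both the complex and the transition state by a few kcal/mol against the separated molecules.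

Now let us turn to where the step leads. The geometry level gives a reaction energy of -20.5 kcal/mol at B3LYP-D3(BJ)/def2-SVP in the gas phase, in electronic energy, between the minima at the two ends of the path. The step also has a reaction energy of -24.4 kcal/mol at ωB97M-V/def2-TZVP//B3LYP-D3(BJ)/def2-SVP in the gas phase, in electronic energy, between the minima at the two ends of the path.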